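Drawing first: `C/[CH:1]=[CH:7]/[CH2:9][O:5]/[CH:2]=[CH:3]/c1ccc(Br)cc1>>C[C@@H:1]([CH:7]=[CH2:9])[C@@H:3](c1ccc(Br)cc1)[CH:2]=[O:5]`. C1 carries a methyl group and is double-bonded to C7. C7 is joined to C9, a methylene carbon, and C9 is bound to the ether oxygen O5. On the other side of O5 stands C2, double-bonded to C3, and C3 carries the para-bromophenyl ring. Reading along the chain, C1, C7, C9, O5, C2 and C3 make a run of six atoms with C1 and C3 as its two ends.

The step drawn here, read from left to right, is a Claisen-type [3,3]-sigmatropic rearrangement of an allyl vinyl or allyl aryl ether, sulfide or amine.

The new bond C3-C1 forms and O5-C9 breaks. In the same step C2-O5 rises to a double bond, C9-C7 rises to a double bond, C3-C2 drops to a single bond and C7-C1 drops to a single bond, so the product is an aldehyde at C2 with a terminal vinyl group. Both C1 and C3 are stereocentres in the product as drawn. In the calculation the transition state has the reacting atoms in a ring of six, in the chair shape.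

The forecaster reasoned that the aryl group on C3 would stabilise the partial radical or cationic character at that carbon, though the cationic part is probably mistaken, as C3 is the electron-rich end of the enol ether. It reasoned that this gain would outweigh the lost conjugation between the ring and the enol ether double bond. It expected the barrier to come out below that of the bare parent allyl vinyl ether. The forecaster expected the whole step to run downhill on the strength of the new carbonyl group. It mistakenly thought the lost conjugation would be partly offset by the aldehyde standing next to the aryl group, but in the product the saturated C3 lies between the two, so they are not conjugated.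

Time for numbers: unless something else is named, barriers are counted from the reactant at its lowest located minimum and given in electronic energy, in the gas phase, at ωB97M-V/def2-TZVP//B3LYP-D3(BJ)/def2-SVP. The calculation gives a barrier of 30.2 kcal/mol at ωB97M-V/def2-TZVP//B3LYP-D3(BJ)/def2-SVP in the gas phase, in electronic energy, above the reactant at its lowest located minimum. As for the height of the climb, the blind forecast of 27.0 kcal/mol for the barrier in electronic energy above the reactant at its lowest located minimum at ωB97M-V/def2-TZVP//B3LYP-D3(BJ)/def2-SVP in the gas phase lies 3.2 kcal/mol under the calculated value.

Now the kinds of energy, one at a time. Next on the ladder stands a barrier of 28.6 kcal/mol at ωB97M-V/def2-TZVP//B3LYP-D3(BJ)/def2-SVP in the gas phase, in electronic energy with zero-point energy, above the reactant at its lowest located minimum. Then comes a barrier of 28.2 kcal/mol at ωB97M-V/def2-TZVP//B3LYP-D3(BJ)/def2-SVP in the gas phase, in enthalpy, above the reactant at its lowest located minimum.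

The free energy of activation is the gap in Gibbs free energy between the transition state and the reactant, the quantity that enters a rate constant. Its harmonic form shows a barrier of 30.5 kcal/mol at ωB97M-V/def2-TZVP//B3LYP-D3(BJ)/def2-SVP in the gas phase, in free energy (harmonic, 1 atm), above the reactant at its lowest located minimum. The other standard state has a barrier of 30.5 kcal/mol at ωB97M-V/def2-TZVP//B3LYP-D3(BJ)/def2-SVP in the gas phase, in free energy (harmonic, 1 M), above the reactant at its lowest located minimum. With the low modes after Grimme, the step shows a barrier of 29.6 kcal/mol at ωB97M-V/def2-TZVP//B3LYP-D3(BJ)/def2-SVP in the gas phase, in free energy (low modes after Grimme, 1 atm), above the reactant at its lowest located minimum. Its companion for the other standard state is a barrier of 29.6 kcal/mol at ωB97M-V/def2-TZVP//B3LYP-D3(BJ)/def2-SVP in the gas phase, in free energy (low modes after Grimme, 1 M), above the reactant at its lowest located minimum.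

Last question on the barrier: where does the count start? The reactant's lowest minimum is one starting point, and the minimum that the path itself runs down to is another. The saddle point also carries a barrier of 29.6 kcal/mol at ωB97M-V/def2-TZVP//B3LYP-D3(BJ)/def2-SVP in the gas phase, in electronic energy, above the minimum at the reactant end of the path.

Where does the step lead? The step shows a -10.1 kcal/mol reaction energy at B3LYP-D3(BJ)/def2-SVP in the gas phase, in electronic energy, between the minima at the two ends of the path. It also has a -13.9 kcal/mol reaction energy at ωB97M-V/def2-TZVP//B3LYP-D3(BJ)/def2-SVP in the gas phase, in electronic energy, between the minima at the two ends of the path. The two products of the count end with a -13.8 kcal/mol reaction energy at ωB97M-V/def2-TZVP//B3LYP-D3(BJ)/def2-SVP in the gas phase, in electronic energy, between the reactant and the product, each at its lowest located minimum. The blind forecast of -15.0 kcal/mol for the reaction energy in electronic energy between the reactant and the product, each at its lowest located minimum at ωB97M-V/def2-TZVP//B3LYP-D3(BJ)/def2-SVP in the gas phase lies 1.2 kcal/mol under the calculated value and counts as a hit.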